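Straight off the drawing, the groups on and next to the reacting atoms: `C[Si](C)(C)C[N+:3]([CH-:8][CH:2]=[CH2:1])=[CH2:7]>>C[Si](C)(C)C[N:3]1[CH:8]=[CH:2][CH2:1][CH2:7]1`. As drawn, from left to right, this step is a 1,5-electrocyclisation of a C-vinyl azomethine ylide.

N3 carries the formal positive charge and three substituents: the trimethylsilylmethyl group, the methylene end C7 joined to it by a double bond, and C8. C8 carries the formal negative charge and one hydrogen, and it links N3 to the vinyl group. In that vinyl group, C2 has one hydrogen and is double-bonded to C1, a terminal methylene with two hydrogens. C7 has two hydrogens as well. The reacting part is therefore an open chain of five atoms, C7, N3, C8, C2 and C1, with a methylene at each end. The two formal charges sit on neighbouring atoms, N3 and C8, and the molecule as a whole is neutral. The silicon bears three methyl groups and stands one methylene away from N3. None of the bonds in that group is among those that change. Reactant and product are isomers.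

C7-C1 forms, joining the two methylene ends of the chain. N3-C7 drops to a single bond. C2-C1 drops to a single bond. C8-C2 rises to a double bond.

New in the product is a five-membered ring of N3, C8, C2, C1 and C7, whose one double bond lies between C8 and C2. Both formal charges are gone: N3 is a neutral ring nitrogen bearing the trimethylsilylmethyl group, and C1 and C7 are ring methylenes.

Gas phase, electronic energies, barriers from the reactant at its lowest located minimum; the geometries come from B3LYP-D3(BJ)/def2-SVP. At B3LYP/def2-SVP this step's barrier is 13.2 kcal/mol, at B3LYP-D3(BJ)/def2-SVP 12.1 kcal/mol: a move by -1.1 kcal/mol. Eight of ten of the 93 steps of its class computed alike show a move between -1.0 kcal/mol and +0.1 kcal/mol, with a median of -0.5 kcal/mol: this step lies under the lower end of that span. The class's median move, -0.5 kcal/mol, is small: what counts on a next step of this class computed alike is the allowance: the barrier at B3LYP/def2-SVP with the median added came within 0.6 kcal/mol of the barrier at B3LYP-D3(BJ)/def2-SVP in eight of ten or more of these steps. This step's own sum, 12.7 kcal/mol, misses its barrier at B3LYP-D3(BJ)/def2-SVP by 0.6 kcal/mol: within the allowance; that allowance is the span's longer side: a step can lie beyond the nearer end of the span and within the allowance; taken as it is, the barrier at B3LYP/def2-SVP misses that at B3LYP-D3(BJ)/def2-SVP by 1.1 kcal/mol; this step is itself among the 93 steps counted.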